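Question: for the cycloaddition `COC(=O)[N-:1][N+:9](C)=[CH2:3].NC(=O)[CH:2]=[CH2:4]>>COC(=O)[N:1]1[N:9](C)[CH2:3][CH2:4][C@H:2]1C(N)=O`, what would somebody who sees only the structures say of the barrier, of the lengths of the two new bonds and of the look of the transition state, and what does the calculation give for each?

The forecaster could see the two drawn molecules, the product, the list of bonds that change, the level and the medium; it could see no energy, no distance and no bond order. To fix the names, partner A is `[CH2:3]=[N+:9](C)[N-:1]C(=O)OC`, which bears N1, C3 and N9, and partner B is `[CH2:4]=[CH:2]C(N)=O`, which bears C2 and C4. As drawn, N1 bears a formal negative charge and the methoxycarbonyl group, N9 bears a formal positive charge and a methyl group, and C3 is a methylene end. In the other molecule C2 bears the amide group and C4 is a methylene end. C3-C4 forms and N1-C2 forms, so a five-membered ring closes.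

The forecaster reasoned that C3 was the electrophilic end of the three-atom unit. It thought that the amide group would leave C4 the more accessible carbon of the alkene and, mistakenly, the more nucleophilic one; in fact this acceptor group makes C4 the electrophilic end. On that mistaken premise, the pairing of C3 with C4 seemed the best electronic match, and the distance between them was expected to be the shorter of the two. The forecaster argued that the groups on C2 and on N1 would hamper the second contact, so that it should stay longer. For the barrier, the forecaster judged that the ester group on nitrogen and the amide group on the alkene should both ease the reaction. The forecaster assumed that the energy released in making two sigma bonds would keep the transition state from being late, and it pictured a ring about midway to closure.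

Now the calculation, starting with geometry. The exo saddle point, with the amide carbonyl group s-cis to the reacting alkene double bond and with a single imaginary frequency of 288i cm-1, has C3-C4 at 2.26 Å at the transition state. On that distance, the forecast of 2.15 Å for C3-C4 was 0.11 Å too short, which counts as a hit. The optimised structure also has N1-C2 at 2.33 Å. The forecast of 2.45 Å for N1-C2 was 0.12 Å too long, which counts as a hit.

The next thing to settle is the height of the saddle point. By convention, energies are given in electronic energy with zero-point energy at ωB97M-V/def2-TZVP//B3LYP-D3(BJ)/def2-SVP in the gas phase, unless something else is named, and a barrier is counted from the separated molecules. The computed climb is a barrier of 2.5 kcal/mol in electronic energy with zero-point energy above the separated molecules at ωB97M-V/def2-TZVP//B3LYP-D3(BJ)/def2-SVP in the gas phase. Regarding this height, the blind forecast of 12.0 kcal/mol for the barrier in electronic energy with zero-point energy above the separated molecules at ωB97M-V/def2-TZVP//B3LYP-D3(BJ)/def2-SVP in the gas phase was 9.5 kcal/mol too high.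

What remains is how far the bonds have come. For this, bond orders are Wiberg bond orders in the IAO basis and charges are IAO charges, at B3LYP-D3(BJ)/def2-SVP. In these terms C3-C4 stands at 31% of its change in bond order at the transition state, and N1-C2 stands at 21% of its change in bond order. Across both, on average the two forming bonds stand at 26% of their change in bond order. As to the place of the saddle point along the path, the blind forecast that the transition state would be central does not hold: the transition state is early.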